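Which bonds have to be made and broken in `CC(=O)/[CH:7]=[N+:3](/C)[O-:1].FC(F)(F)[CH:5]=[CH2:8]>>CC(=O)[C@@H:7]1[N:3](C)[O:1][CH2:8][C@H:5]1C(F)(F)F`, and what barrier does this step have? As drawn, from left to right, this step is a 1,3-dipolar cycloaddition of a nitrone to an alkene.

Two bonds have to be made, C7-C5 and O1-C8. What gives way are two double bonds: C7-N3 and C5-C8 each drop to a single bond. The nitrone `CC(=O)/[CH:7]=[N+:3](/C)[O-:1]` supplies three reacting atoms in a row, C7, N3 and O1. C7 carries one hydrogen and an acetyl group, N3 carries a methyl group and the formal positive charge, and O1 is bonded to N3 alone and carries the formal negative charge. The alkene `FC(F)(F)[CH:5]=[CH2:8]` supplies two reacting atoms: C5 carries one hydrogen and the trifluoromethyl group, and C8 is a methylene end. The product `CC(=O)[C@H:7]1[C@H:5](C(F)(F)F)[CH2:8][O:1][N:3]1C` has a new five-membered ring with oxygen and nitrogen side by side; N3 and O1 bear no formal charges now, and C7 and C5, now neighbours, carry the acetyl and trifluoromethyl groups. At the saddle point, C7, N3, O1, C8 and C5 form a ring of five atoms. The transition state is endo, with the trifluoromethyl group as the reference group, and s-trans at the carbonyl group on C7.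

Measured from the separated molecules, the two barriers share one level, B3LYP-D3(BJ)/def2-SVP, which also gave geometries and harmonic frequencies; each gas counts as ideal, 1 atm, 298.15 K; in this class two molecules meet at the saddle point. Three terms lead from the electronic barrier to the free energy of activation: zero-point energy, thermal enthalpy, and minus the temperature times the entropy, each as a change. The electronic barrier of this step, 5.7 kcal/mol, becomes 20.3 kcal/mol in free energy: the correction amounts to +14.6 kcal/mol. By itself the entropy term is +14.0 kcal/mol: two molecules that moved freely are one unit at the saddle point, and that motion is now vibration. In the 318 steps counted for this class the median correction is +14.6 kcal/mol, four in five from +13.6 kcal/mol to +15.5 kcal/mol; this step's correction lies inside that range. The rule to carry over: electronic barrier plus 14.6 kcal/mol gives the barrier in free energy, within 1.0 kcal/mol for at least four in five counted steps. Checked on this step itself: 20.3 kcal/mol from the rule, 20.3 kcal/mol from the calculation, a distance of 0.0 kcal/mol, inside the margin.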